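Two bonds have to be made in `[CH:8]#[N+:5][CH2-:2].N#CC[CH:1]=[CH2:4]>>N#CC[C@H:1]1[CH:8]=[N:5][CH2:2][CH2:4]1`: C8-C1 and C2-C4. No atom loses a neighbour, so nothing has to be broken outright; C1-C4 drops to a single bond, and N5-C8 drops from a triple to a double bond. C8 and C2 are the two carbon ends of the ylide, with N5 between them. C4 is the methylene end of the alkene, and C1 carries the side chain with the cyano group. In the product, C1, C8, N5, C2 and C4 make a ring of five atoms.

As drawn, from left to right, this step is a 1,3-dipolar cycloaddition of a nitrile ylide to an alkene.

What has to be known before a barrier for this step can be quoted? First, where its structures come from. The saddle point and the minima on both sides were optimised at B3LYP-D3(BJ)/def2-SVP, and every other level here is a single point on those structures. What follows is electronic energy at B3LYP-D3(BJ)/def2-SVP in the gas phase, with each barrier counted from the separated molecules, wherever nothing else is named. How much of the barrier belongs to the level at which it is counted? Which way does each single point shift it, and by how much?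

Start with the one other level that shares the functional of the geometry: from B3LYP-D3(BJ)/def2-SVP to B3LYP-D3(BJ)/def2-TZVP//B3LYP-D3(BJ)/def2-SVP the barrier, counted from the separated molecules, rises by 1.6 kcal/mol; both barriers are in electronic energy in the gas phase. The remaining three levels use another functional, each with its own basis set. The first test among them is this: from B3LYP-D3(BJ)/def2-SVP to M06-2X/6-31G(d)//B3LYP-D3(BJ)/def2-SVP the barrier, counted from the separated molecules, moves by 0.2 kcal/mol: the two values count as about the same; both barriers are in electronic energy in the gas phase. The next basis set brings its own answer: from B3LYP-D3(BJ)/def2-SVP to M06-2X/6-311+G(d,p)//B3LYP-D3(BJ)/def2-SVP the barrier, counted from the separated molecules, moves by 1.0 kcal/mol: the two values count as about the same; both barriers are in electronic energy in the gas phase. The last test remains: from B3LYP-D3(BJ)/def2-SVP to M06-2X/def2-TZVP//B3LYP-D3(BJ)/def2-SVP the barrier, counted from the separated molecules, rises by 2.5 kcal/mol; both barriers are in electronic energy in the gas phase.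

A shift leaves one thing open: where does the barrier itself stand? The starting value is a barrier of 2.4 kcal/mol above the separated molecules, in electronic energy at B3LYP-D3(BJ)/def2-SVP in the gas phase. Behind the first shift stands a barrier of 4.0 kcal/mol above the separated molecules, in electronic energy at B3LYP-D3(BJ)/def2-TZVP//B3LYP-D3(BJ)/def2-SVP in the gas phase. Behind the second, the calculation finds a barrier of 2.2 kcal/mol above the separated molecules, in electronic energy at M06-2X/6-31G(d)//B3LYP-D3(BJ)/def2-SVP in the gas phase. The third belongs to a barrier of 3.4 kcal/mol above the separated molecules, in electronic energy at M06-2X/6-311+G(d,p)//B3LYP-D3(BJ)/def2-SVP in the gas phase. The fourth belongs to a barrier of 4.9 kcal/mol above the separated molecules, in electronic energy at M06-2X/def2-TZVP//B3LYP-D3(BJ)/def2-SVP in the gas phase.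

How much energy separates the two sides of the drawing? The level of the geometry has a reaction energy that comes to -70.5 kcal/mol between the separate, relaxed molecules of the two sides, in electronic energy at B3LYP-D3(BJ)/def2-SVP in the gas phase. Its partner in the same order of levels has a reaction energy that comes to -66.2 kcal/mol between the separate, relaxed molecules of the two sides, in electronic energy at B3LYP-D3(BJ)/def2-TZVP//B3LYP-D3(BJ)/def2-SVP in the gas phase. For the remaining three, the series opens with a reaction energy that comes to -80.6 kcal/mol between the separate, relaxed molecules of the two sides, in electronic energy at M06-2X/6-31G(d)//B3LYP-D3(BJ)/def2-SVP in the gas phase. Next comes a reaction energy that comes to -75.5 kcal/mol between the separate, relaxed molecules of the two sides, in electronic energy at M06-2X/6-311+G(d,p)//B3LYP-D3(BJ)/def2-SVP in the gas phase. The final entry is a reaction energy that comes to -73.0 kcal/mol between the separate, relaxed molecules of the two sides, in electronic energy at M06-2X/def2-TZVP//B3LYP-D3(BJ)/def2-SVP in the gas phase.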